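How does the step `CC(=O)c1ccc([SiH2:9][CH2:8][C:6]#[N:7])cc1>>CC(=O)c1ccc([SiH2:9][N:7]=[C:6]=[CH2:8])cc1` run, and how high is its barrier?

Si9 carries two hydrogens and a phenyl ring with an acetyl group para to silicon, and it is bonded to the methylene carbon C8. Next to C8 stands the cyano group, in which C6 is triple-bonded to N7. On the right-hand side Si9 sits on N7, and C8 keeps its two hydrogens as a methylene end. Reading the two sides against each other, Si9-N7 forms and Si9-C8 breaks. C8-C6 rises to a double bond, and C6-N7 is drawn double where it was triple. The step drawn here, read from left to right, is a 1,3 shift of silicon from carbon to nitrogen in alpha-silyl nitriles.

The forecaster reasoned that silicon would accept a fifth partner, so that the lone pair of N7 could engage Si9 while Si9-C8 was largely intact. It reasoned that an intermediate such as a free carbanion or a silylium ion would be far too costly. The forecaster concluded that the step would run in one stage with a single transition state. Silicon should form the new bond before releasing the old one, so Si9-N7 was expected to be further along than Si9-C8 at the transition state. The right-hand side was thought to be somewhat less stable than the nitrile, so the transition state should be central. The barrier was expected to stem mainly from the lone pair on N7 lying nearly collinear with the triple bond. The acetyl group should have only a remote and small effect on it.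

What follows is electronic energy at B3LYP-D3(BJ)/def2-SVP in the gas phase, with each barrier counted from the minimum at the reactant end of the path, wherever nothing else is named. The bond orders are of Wiberg's kind, in the IAO basis.

Where does the transition state lie? The transition state is reached at 41% of the stretch of the path in which the bonds change. The blind forecast that the transition state would be central holds: judged by how far the bond changes have come at the transition state, 50% on average (under 40% early, over 60% late), the transition state is central; the per cent of the stretch says where it lies on the way, which is another measure.

Next, the height of the climb. With the second functional, the climb comes out as a barrier of 52.0 kcal/mol in electronic energy above the minimum at the reactant end of the path at ωB97M-V/def2-TZVP//B3LYP-D3(BJ)/def2-SVP in the gas phase. The path itself has a barrier of 54.9 kcal/mol in electronic energy above the minimum at the reactant end of the path at B3LYP-D3(BJ)/def2-SVP in the gas phase. The blind forecast of 31.0 kcal/mol for the barrier in electronic energy above the minimum at the reactant end of the path at B3LYP-D3(BJ)/def2-SVP in the gas phase came out 23.9 kcal/mol too low.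

How do Si9-C8 and Si9-N7 compare along the path? Si9-C8 reaches half of its change at 31% of the stretch of the path in which the bonds change. Si9-N7 reaches half of its change at 52% of that stretch. The blind forecast that Si9-N7 would change before Si9-C8 along the path is one that the numbers lean against: they put Si9-C8 ahead, though not by enough on every measure for a firm call.

Now the shape of the path. The forecast that the path would run in one stage holds: the path runs in one stage.

Past the transition state, the atom to follow is Si9, with its distances to N7 and C8. At 51% of the stretch of the path in which the bonds change, the electronic energy at B3LYP-D3(BJ)/def2-SVP in the gas phase is 51.0 kcal/mol above the minimum at the reactant end of the path, with Si9-N7 at 2.04 Å (bond order 0.42), Si9-C8 at 2.59 Å (0.12). The same two bonds, Si9-N7 and Si9-C8, are the ones to read once more. At 98% of that stretch the energy is 18.3 kcal/mol, with Si9-N7 at 1.79 Å (bond order 0.76), Si9-C8 at 3.33 Å (0.03).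

From the point at 98% of that stretch the energy has 9.5 kcal/mol yet to fall to the minimum at the product end of the path. The step has a reaction energy that comes to 8.8 kcal/mol in electronic energy between the minima at the two ends of the path at B3LYP-D3(BJ)/def2-SVP in the gas phase.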